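The first thought on seeing the structures goes to the reacting ends of the two molecules: `CC(C)/[CH:9]=[S+:1]/[O-:4].CC(=O)[C:8]#[CH:3]>>CC(=O)[C:8]1=[CH:3][C@H:9](C(C)C)[S:1][O:4]1`. As drawn, from left to right, this step is a 1,3-dipolar cycloaddition of a sulfine (a thiocarbonyl oxide) to an alkyne. Partner A is `CC(C)/[CH:9]=[S+:1]/[O-:4]`, which bears S1, O4 and C9, and partner B is `[CH:3]#[C:8]C(C)=O`, which bears C3 and C8. In partner A, C9 bears a hydrogen and an isopropyl group and is double-bonded to S1, and S1 bears O4. In partner B, C3 is the terminal alkyne carbon and C8 bears the acetyl group. Two bonds form as drawn, C9-C3 and O4-C8, and these close a five-membered ring of S1, O4, C8, C3 and C9. C9-S1 drops to a single bond, and the alkyne between C3 and C8 becomes a ring double bond that carries the acetyl group on C8.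

The forecaster reasoned that C9 would carry much of the nucleophilic character of partner A. The forecaster judged O4 to be the more electronegative and less nucleophilic end. The forecaster thought that C3 would be the electrophilic site of partner B. The forecaster argued that C9-C3 should be clearly more advanced, since that contact would be the charge-transfer interaction. The forecaster reasoned that O4-C8 would trail because oxygen should be the poorer nucleophile and the bond at C8 should compete with conjugation to the acetyl group. The alkyne would have to bend at both carbons, at some cost in energy. The forecaster expected a small net effect from the isopropyl group on C9. The forecaster thought the ketone and the dipole would keep the barrier in check. The forecaster judged that the loss of the sulfur-oxygen ylide bonding should be inexpensive. The forecaster concluded that the transition state would be central, with the leading bond partly formed and the trailing bond noticeably longer. The forecaster guessed a figure for the barrier and a length for each forming bond.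

The calculation now takes over from the structures. Unless something else is named, an energy here is an electronic energy at B3LYP-D3(BJ)/def2-TZVP on geometries from B3LYP-D3(BJ)/def2-SVP in the gas phase, and a barrier is counted from the separated molecules. How long are the two forming bonds at the saddle point? The carbon side of the ring closure has C9-C3 at 2.07 Å at the transition state. The forecast of 2.15 Å for C9-C3 came out 0.08 Å too long, which counts as a hit. The oxygen side of the ring closure has O4-C8 at 2.40 Å. The forecast of 2.45 Å for O4-C8 came out 0.05 Å too long, which counts as a hit. The finished ring has C9-C3 at 1.51 Å at the product end of the path and O4-C8 at 1.36 Å.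

How high is the climb to the saddle point? A first figure for it is a 5.9 kcal/mol barrier in electronic energy above the separated molecules at B3LYP-D3(BJ)/def2-SVP in the gas phase. The next figure for it is a 13.8 kcal/mol barrier in electronic energy above the separated molecules at B3LYP-D3(BJ)/def2-TZVP//B3LYP-D3(BJ)/def2-SVP in the gas phase. The blind forecast of 15.0 kcal/mol for the barrier in electronic energy above the separated molecules at B3LYP-D3(BJ)/def2-TZVP//B3LYP-D3(BJ)/def2-SVP in the gas phase came out 1.2 kcal/mol too high, which counts as a hit. Beyond the saddle point comes a -50.6 kcal/mol reaction energy in electronic energy between the separate, relaxed molecules of the two sides at B3LYP-D3(BJ)/def2-TZVP//B3LYP-D3(BJ)/def2-SVP in the gas phase.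

What does reaching the saddle point cost each partner? The electronic distortion energy of partner A at B3LYP-D3(BJ)/def2-SVP in the gas phase, 12.6 kcal/mol, is larger than that of partner B, 8.1 kcal/mol. Set against these costs stands an electronic interaction energy of -14.9 kcal/mol between the two distorted partners at the transition state at B3LYP-D3(BJ)/def2-SVP in the gas phase.

Which frontier orbitals face each other across the two molecules? Partner A presents the HOMO of partner A at -6.6 eV at B3LYP-D3(BJ)/def2-SVP and the LUMO of partner A at -1.9 eV at B3LYP-D3(BJ)/def2-SVP. Partner B presents the HOMO of partner B at -7.4 eV at B3LYP-D3(BJ)/def2-SVP and the LUMO of partner B at -1.8 eV at B3LYP-D3(BJ)/def2-SVP. The gap from the HOMO of partner A to the LUMO of partner B at B3LYP-D3(BJ)/def2-SVP, 4.9 eV, is smaller than the gap from the HOMO of partner B to the LUMO of partner A at B3LYP-D3(BJ)/def2-SVP, 5.5 eV.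

Where does the charge go on the way up? Charges are IAO charges and bond orders are Wiberg bond orders in the IAO basis, at B3LYP-D3(BJ)/def2-SVP. Partner A has given up 0.03 e of charge at the transition state, and partner B has taken up 0.03 e of charge at the transition state. The calculation places -0.36 e on C9 at the reactant end of the path and then -0.26 e on C9 at the transition state. At the other carbon it places -0.17 e on C3 at the reactant end of the path and then -0.21 e on C3 at the transition state.

How far have the bonds come at the saddle point? The carbon side shows a bond order of 0.42 for C9-C3, and the oxygen side shows a bond order of 0.20 for O4-C8. The three other changing bonds stand at a bond order of 1.30 for C9-S1, a bond order of 2.45 for C3-C8 and a bond order of 1.19 for S1-O4. C9-C3 has made 41% of its change in bond order, and O4-C8 has made 19% of its change in bond order. The two forming bonds have made 30% of their change in bond order on average. The blind forecast that the transition state would be central does not hold: this is an early transition state.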